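I start with what is drawn. The reactant is `O[CH2:4][CH2:1][CH2:5][C:7]#[N:2]`. C4 carries the hydroxyl group and H4. C1 and C5 are the two methylene carbons of the chain. C7 is the carbon of the cyano group and N2 is its nitrogen. The products are `[NH:2]=[C:7]=[CH2:5]` and `O[CH:4]=[CH2:1]`.

Now the bonds. N2-H4 forms. C4-H4 breaks. C1-C5 breaks, and that cut gives two molecules. C4-C1 rises to a double bond. C5-C7 rises to a double bond as well, and C7-N2 drops from a triple to a double bond. The six reacting atoms are H4, C4, C1, C5, C7 and N2, so the hydrogen travels round a ring of six.

What would one expect from this alone? The forecaster reasoned that the cyano nitrogen would be a poor taker of hydrogen. It reasoned that the lone pair of the nitrogen points along the axis of the triple bond, so that reaching H4 should cost energy. It also expected the reaction to be strongly uphill, with a strong single bond and a triple bond traded for double bonds in two products that it thought not especially stable. The hydroxyl group on C4 was thought to help only a little. The forecaster concluded that the barrier should stand above what pericyclic steps usually need. Since it expected an uphill reaction, it expected a late transition state. The forecaster argued that N2 would accept H4 only once electron density from the breaking C1-C5 bond had flowed toward the cyano group, so it expected C1-C5 to change before C4-H4. It expected one transition state with no intermediate between the ends.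

I fix my conventions before I walk the path. For energies: unless something else is named, an energy here is an electronic energy at B3LYP-D3(BJ)/def2-SVP in the gas phase, and a barrier is counted from the minimum at the reactant end of the path. For the electronic measures: the charges are IAO charges and the bond orders are of Wiberg's kind, in the IAO basis.

I begin near the start of the stretch and check how close N2 stands to H4 and how long the chain bond is. The calculation gives the following: 3% into the stretch of the path in which the bonds change, the electronic energy at B3LYP-D3(BJ)/def2-SVP in the gas phase stands at 22.9 kcal/mol above the minimum at the reactant end of the path; N2-H4 is 1.92 Å long (bond order 0.04), C4-H4 is 1.10 Å long (0.91), C1-C5 is 1.74 Å long (0.91).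

Where is the top? The calculation finds that the transition state lies at 65% of the stretch of the path in which the bonds change. On that position: the blind forecast that the transition state would be late holds: judged by how far the bond changes have come, the transition state is late.

How high is it? The calculation gives a barrier of 66.7 kcal/mol in electronic energy above the minimum at the reactant end of the path at B3LYP-D3(BJ)/def2-SVP in the gas phase. A second treatment on the same geometry gives a barrier of 74.0 kcal/mol in electronic energy above the minimum at the reactant end of the path at ωB97M-V/def2-TZVP//B3LYP-D3(BJ)/def2-SVP in the gas phase. On the height: the blind forecast of 58.0 kcal/mol for the barrier in electronic energy above the minimum at the reactant end of the path at B3LYP-D3(BJ)/def2-SVP in the gas phase came out 8.7 kcal/mol too low.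

Next I ask about the sequence of the two breaking bonds. According to the calculation, C1-C5 reaches half of its change at 59% of the stretch of the path in which the bonds change. For the hydrogen's old bond, C4-H4 reaches half of its change at 61% of that stretch. On the sequence: the blind forecast that C1-C5 would change before C4-H4 along the path stays open: the calculation does not settle it.

Then I step past the top and look at where H4 now sits between C4 and N2. There the calculation finds that 76% into the stretch of the path in which the bonds change, the electronic energy at B3LYP-D3(BJ)/def2-SVP in the gas phase stands at 64.3 kcal/mol above the minimum at the reactant end of the path; N2-H4 is 1.10 Å long (bond order 0.70), C4-H4 is 1.69 Å long (0.17), C1-C5 is 2.36 Å long (0.20).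

One question is left, the shape of the path as a whole. On that: the blind forecast that the path would run in one stage holds: the path runs in one stage.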